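Look at what sits on the reacting atoms: `C/[C:1](CC#N)=[S+:6]\[O-:3].c1coc([C:5]#[CH:4])n1>>C[C@:1]1(CC#N)[S:6][O:3][C:5](c2ncco2)=[CH:4]1`. C1 carries a methyl group and a cyanomethyl group and is double-bonded to S6, which holds O3, with the positive charge drawn on sulfur and the negative one on oxygen. On the alkyne, C4 is the bare end with its hydrogen, and C5 carries the oxazole ring. C1-C4 and O3-C5 are the new bonds, C1-S6 drops to a single bond and C4-C5 drops to a double bond. The product has a five-membered ring of C1, S6, O3, C5 and C4. The step drawn here, read from left to right, is a 1,3-dipolar cycloaddition of a sulfine (a thiocarbonyl oxide) to an alkyne.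

The forecaster expected the cyanomethyl group to narrow the frontier gap of the dipole a little. It reasoned that the oxazole ring would polarise the alkyne. The forecaster argued that an alkyne should be a poor partner for a dipole, and that it would have to bend in the transition state. It thought that the weak carbon-sulfur pi bond should help. The forecaster expected a barrier typical of a sulfine meeting an unactivated alkyne. For the overall step, the forecaster reasoned that two new sigma bonds would be paid for with that weak pi bond and one alkyne pi bond. It expected the product to gain conjugation between the new ring double bond and the oxazole. It assumed that the sulfur-oxygen single bond would be weak. The forecaster concluded that the step should run strongly downhill.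

To put numbers on the climb, the level is ωB97M-V/def2-TZVP//B3LYP-D3(BJ)/def2-SVP in the gas phase and the energies are given in electronic energy, unless something else is named; a barrier is counted from the separated molecules. The calculation gives a barrier in electronic energy above the separated molecules at ωB97M-V/def2-TZVP//B3LYP-D3(BJ)/def2-SVP in the gas phase that comes to 23.2 kcal/mol. The blind forecast of 22.0 kcal/mol for the barrier in electronic energy above the separated molecules at ωB97M-V/def2-TZVP//B3LYP-D3(BJ)/def2-SVP in the gas phase came out 1.2 kcal/mol too low, which counts as a hit.

A chemist may quote other kinds of energy for this same saddle point. First comes a barrier in electronic energy with zero-point energy above the separated molecules at ωB97M-V/def2-TZVP//B3LYP-D3(BJ)/def2-SVP in the gas phase that comes to 23.9 kcal/mol. Next comes a barrier in enthalpy above the separated molecules at ωB97M-V/def2-TZVP//B3LYP-D3(BJ)/def2-SVP in the gas phase that comes to 23.6 kcal/mol. The free energy of activation is the gap in Gibbs free energy between the saddle point and the starting molecules at a given temperature, the quantity that fixes the rate. This step has a barrier in free energy (harmonic, 1 atm) above the separated molecules at ωB97M-V/def2-TZVP//B3LYP-D3(BJ)/def2-SVP in the gas phase that comes to 36.8 kcal/mol. Two further choices remain for anyone quoting a free energy. One choice gives a barrier in free energy (low modes after Grimme, 1 atm) above the separated molecules at ωB97M-V/def2-TZVP//B3LYP-D3(BJ)/def2-SVP in the gas phase that comes to 37.7 kcal/mol. The other gives a barrier in free energy (harmonic, 1 M) above the separated molecules at ωB97M-V/def2-TZVP//B3LYP-D3(BJ)/def2-SVP in the gas phase that comes to 34.9 kcal/mol. Both at once give a barrier in free energy (low modes after Grimme, 1 M) above the separated molecules at ωB97M-V/def2-TZVP//B3LYP-D3(BJ)/def2-SVP in the gas phase that comes to 35.8 kcal/mol.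

Now the method. On the same geometries, the barrier in electronic energy above the separated molecules in the gas phase, always with the saddle point and the minima on both sides as optimised at B3LYP-D3(BJ)/def2-SVP, comes to 12.7 kcal/mol at B3LYP-D3(BJ)/def2-SVP, 19.7 kcal/mol at B3LYP/6-31G(d), 16.9 kcal/mol at M06-2X/6-31G(d), 25.0 kcal/mol at ωB97X-D/def2-TZVP and 23.2 kcal/mol at ωB97M-V/def2-TZVP. Set against the level of the geometries, going from B3LYP-D3(BJ)/def2-SVP to B3LYP/6-31G(d)//B3LYP-D3(BJ)/def2-SVP, in electronic energy in the gas phase, raises the barrier, counted from the separated molecules, by 6.9 kcal/mol. Likewise, going from B3LYP-D3(BJ)/def2-SVP to M06-2X/6-31G(d)//B3LYP-D3(BJ)/def2-SVP, in electronic energy in the gas phase, raises the barrier, counted from the separated molecules, by 4.1 kcal/mol. And going from B3LYP-D3(BJ)/def2-SVP to ωB97X-D/def2-TZVP//B3LYP-D3(BJ)/def2-SVP, in electronic energy in the gas phase, raises the barrier, counted from the separated molecules, by 12.2 kcal/mol.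

Solvent comes last. For the polar medium, going from the gas phase to a conductor-like polarizable continuum model of acetonitrile at B3LYP-D3(BJ)/def2-SVP, in electronic energy, raises the barrier, counted from the separated molecules, by 1.8 kcal/mol, and going from the gas phase to the SMD (solvation model based on density) continuum model of acetonitrile at B3LYP-D3(BJ)/def2-SVP, in electronic energy, raises the barrier, counted from the separated molecules, by 1.3 kcal/mol. For the other medium, going from the gas phase to a conductor-like polarizable continuum model of toluene at B3LYP-D3(BJ)/def2-SVP, in electronic energy, raises the barrier, counted from the separated molecules, by 1.1 kcal/mol, and going from the gas phase to the SMD (solvation model based on density) continuum model of toluene at B3LYP-D3(BJ)/def2-SVP, in electronic energy, raises the barrier, counted from the separated molecules, by 1.2 kcal/mol.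

Where does the step lead? The path has a reaction energy in electronic energy between the minima at the two ends of the path at ωB97M-V/def2-TZVP//B3LYP-D3(BJ)/def2-SVP in the gas phase that comes to -46.5 kcal/mol. The geometry method shows a reaction energy in electronic energy between the minima at the two ends of the path at B3LYP-D3(BJ)/def2-SVP in the gas phase that comes to -53.8 kcal/mol. The free molecules show a reaction energy in electronic energy between the separate, relaxed molecules of the two sides at ωB97M-V/def2-TZVP//B3LYP-D3(BJ)/def2-SVP in the gas phase that comes to -52.9 kcal/mol. The blind forecast of -42.0 kcal/mol for the reaction energy in electronic energy between the separate, relaxed molecules of the two sides at ωB97M-V/def2-TZVP//B3LYP-D3(BJ)/def2-SVP in the gas phase came out 10.9 kcal/mol too high.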